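`CO[c:4]1[cH:7][cH:6]o[cH:2]1.C[N:9]=[O:3]>>CO[C:4]1=[CH:7][C@@H:6]2O[C@H:2]1[N:9](C)[O:3]2`

`Br[c:4]1[cH:7][cH:6]o[cH:2]1.C[N:9]=[O:3]>>C[N:9]1[C@@H:2]2O[C@@H:6]([CH:7]=[C:4]2Br)[O:3]1`

The two reactions shown share their class: either one, taken from left to right as drawn, is a hetero-Diels-Alder reaction of a diene with a heterodienophile.

Same in both reactions: the partner with a methyl group on N9 and a double bond between N9 and O3, and a five-membered furan ring made of C2, C4, C7, C6 and the ring oxygen. The left-hand side of each reaction holds two molecules, that partner and a furan with one substituent. The right-hand side holds one bicyclic molecule.

The right-hand side has two bonds that the left-hand side lacks: C2-N9 and C6-O3. The ring oxygen now bridges C2 and C6, and a new six-membered ring runs through C2, C4, C7, C6, O3 and N9. As for double bonds, C2-C4 drops to a single bond, C7-C6 drops to a single bond, and N9-O3 drops to a single bond, while C4-C7 rises to a double bond.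

The one group that changes is the substituent on C4: a methoxy group in the methoxy member, a bromo group in the bromo member. It stands on C4 on both sides. C4 takes no new bond itself, but it is an atom of C2-C4 and C4-C7, and it is next to C2, which takes the bond to N9. C6, the other ring carbon with a new bond, is two bonds away through C7.

Neither kind of energy has structures of its own: structures and harmonic frequencies are those of B3LYP-D3(BJ)/def2-SVP; two reaction energies within 1.0 kcal/mol of each other are too close to call; otherwise the more negative one is named as the lower; both reaction energies are defined alike: the difference between the separate, relaxed molecules of the two sides, with the left-hand side subtracted; the level B3LYP-D3(BJ)/def2-SVP and the gas phase are common to the four reaction energies; free energy is meant at 298.15 K, with each molecule as an ideal gas at 1 atm; both reactions join two molecules into one; the entropy lost with the free motion of two molecules enters only the free energy, with a plus sign.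

In electronic energy the reaction energy of the methoxy member is -9.1 kcal/mol and that of the bromo member -5.3 kcal/mol; the two differ by 3.8 kcal/mol, with the methoxy member the lower.

The reaction energies in free energy are 8.6 kcal/mol (the methoxy member) and 12.2 kcal/mol (the bromo member); the two differ by 3.6 kcal/mol, with the methoxy member the lower.

The difference, the bromo member's reaction energy less the methoxy member's, is itself a reaction energy: that of a formal exchange, the bromo member's reaction run forwards and the methoxy member's run backwards.

From electronic energy to free energy, +17.7 kcal/mol is the shift of the methoxy member's reaction energy and +17.5 kcal/mol that of the bromo member's; the difference reads +3.8 kcal/mol in electronic energy and +3.6 kcal/mol in free energy and so changes by 0.2 kcal/mol.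

The count for this class covers 479 pairs built from 470 reactions: this change of the kind of energy shifts a reaction energy by 18.9 kcal/mol and the difference within a pair by 0.3 kcal/mol, median sizes; in eight pairs out of ten the difference changes by at most 0.7 kcal/mol; ranking is possible in electronic energy for 337 pairs: in free energy the ranking comes out the same in 317, opposite in none, too close to call in 20; this pair is part of that count.

On a further pair from this class, take the difference in free energy to be its value in electronic energy: within 0.7 kcal/mol of that value eight times out of ten; the lower member stays the lower in 317 of 337 pairs that can be ranked; single reaction energies are shifted at least twice as much, 18.9 kcal/mol against 0.3 kcal/mol in the median; agreement between the two settings is counted; the accuracy of the harmonic treatment is a separate matter.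

Carried over unchanged, this pair's difference would be off by 0.2 kcal/mol, within the 0.7 kcal/mol allowed; the methoxy member stays the lower member, in electronic energy and in free energy.

How often such an estimate holds was counted on some computed cases of the class; for further cases it may hold less often.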